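Two bonds have to change at the acyl carbon in `COC(=O)C[C:8](=O)[O:7]/[C:4](C)=[CH:1]\[C:6](C(F)(F)F)=[O:2]>>COC(=O)C[C:8](=O)[O:2]/[C:6](C(F)(F)F)=[CH:1]\[C:4](C)=[O:7]`: O2-C8 forms and O7-C8 breaks. C8 is the carbonyl carbon of the acyl group, and its other side runs through a methylene carbon to the methyl ester. On the left, C8 is bonded to O7, and O7 is bonded to C4, the carbon bearing the methyl group. O2 is the carbonyl oxygen on C6, the carbon bearing the trifluoromethyl group. C1, the one carbon with a hydrogen in this chain, links C4 and C6. The drawn structures ask for changes along this chain as well: C6-C1 rises to a double bond, C4-O7 rises to a double bond, O2-C6 drops to a single bond, and C1-C4 drops to a single bond. The step drawn here, read from left to right, is a 1,5-shift of an acyl group between the two oxygens of an enol ester of a 1,3-dicarbonyl compound.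

The saddle point and the minima on both sides were optimised at B3LYP-D3(BJ)/def2-SVP in the gas phase, and every other level here is a single point on those structures. How high is this saddle point? And what number does each of the other levels give for it? Unless something else is named, an energy here is an electronic energy at B3LYP-D3(BJ)/def2-SVP in the gas phase, and a barrier is counted from the reactant at its lowest located minimum. The optimised saddle point gives a barrier in electronic energy above the reactant at its lowest located minimum at B3LYP-D3(BJ)/def2-SVP in the gas phase that comes to 12.8 kcal/mol. Among the single points, one level yields a barrier in electronic energy above the reactant at its lowest located minimum at B3LYP/6-31G(d)//B3LYP-D3(BJ)/def2-SVP in the gas phase that comes to 13.3 kcal/mol. A second, with another basis set, yields a barrier in electronic energy above the reactant at its lowest located minimum at B3LYP/def2-SVP//B3LYP-D3(BJ)/def2-SVP in the gas phase that comes to 13.6 kcal/mol. With the dispersion correction restored and the basis set changed again, the calculation has a barrier in electronic energy above the reactant at its lowest located minimum at B3LYP-D3(BJ)/def2-TZVP//B3LYP-D3(BJ)/def2-SVP in the gas phase that comes to 13.5 kcal/mol. Keeping that basis set and changing the functional leads to a barrier in electronic energy above the reactant at its lowest located minimum at PBE0-D3(BJ)/def2-TZVP//B3LYP-D3(BJ)/def2-SVP in the gas phase that comes to 13.8 kcal/mol.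

What of the two ends of the step? Both sides hold the same atoms, with the acyl group moved from O7 to O2. The geometry's own level assigns a reaction energy in electronic energy between the separate, relaxed molecules of the two sides at B3LYP-D3(BJ)/def2-SVP in the gas phase that comes to 0.8 kcal/mol. The opening pair of single points gives a reaction energy in electronic energy between the separate, relaxed molecules of the two sides at B3LYP/6-31G(d)//B3LYP-D3(BJ)/def2-SVP in the gas phase that comes to -0.3 kcal/mol and a reaction energy in electronic energy between the separate, relaxed molecules of the two sides at B3LYP/def2-SVP//B3LYP-D3(BJ)/def2-SVP in the gas phase that comes to -0.2 kcal/mol. The closing pair gives a reaction energy in electronic energy between the separate, relaxed molecules of the two sides at B3LYP-D3(BJ)/def2-TZVP//B3LYP-D3(BJ)/def2-SVP in the gas phase that comes to 0.5 kcal/mol and a reaction energy in electronic energy between the separate, relaxed molecules of the two sides at PBE0-D3(BJ)/def2-TZVP//B3LYP-D3(BJ)/def2-SVP in the gas phase that comes to 0.3 kcal/mol.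

Three of the barriers can now be set against the geometry's own level, in the same order as before. For the opening single point, in electronic energy in the gas phase, the change from B3LYP-D3(BJ)/def2-SVP to B3LYP/6-31G(d)//B3LYP-D3(BJ)/def2-SVP moves the barrier, counted from the reactant at its lowest located minimum, by 0.5 kcal/mol, which counts as about the same. For the level with the other basis set, in electronic energy in the gas phase, the change from B3LYP-D3(BJ)/def2-SVP to B3LYP/def2-SVP//B3LYP-D3(BJ)/def2-SVP moves the barrier, counted from the reactant at its lowest located minimum, by 0.8 kcal/mol, which counts as about the same. With the dispersion correction kept and only the basis set changed, in electronic energy in the gas phase, the change from B3LYP-D3(BJ)/def2-SVP to B3LYP-D3(BJ)/def2-TZVP//B3LYP-D3(BJ)/def2-SVP moves the barrier, counted from the reactant at its lowest located minimum, by 0.8 kcal/mol, which counts as about the same.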